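Question: for the step `Brc1ccc([C:2]#[N+:5][S-:7])cc1.CC(C)(C)[C:4]#[CH:9]>>CC(C)(C)[c:4]1[c:2](-c2ccc(Br)cc2)[n:5][s:7][cH:9]1`, which bonds change between which atoms, and what barrier does the calculation give for it?

A para-bromophenyl group sits on C2 of `[S-][N+]#Cc1ccc(Br)cc1`, and a tert-butyl group sits on C4 of `[CH:9]#[C:4]C(C)(C)C`, while C9 at the other end of that alkyne carries one hydrogen. As drawn, from left to right, this step is a 1,3-dipolar cycloaddition of a nitrile sulfide to an alkyne.

In the nitrile sulfide, C2 is tied to N5 by a triple bond as drawn. N5 bears a formal positive charge, and S7, the end atom of the chain, bears a formal negative charge and has N5 as its one neighbour. The chain that reacts therefore has three atoms, C2, N5 and S7, with carbon at one end and sulfur at the other. In the alkyne, C4 and C9 are joined by a triple bond, and the two carbons differ in what they carry: C4 has the tert-butyl group and no hydrogen, C9 has a hydrogen and nothing else beyond C4.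

Two bonds form. C2-C4 is a new bond between the two carbons that carry the groups, and S7-C9 is a new bond between sulfur and the carbon with the hydrogen. Neither C2-N5 nor C4-C9 stays a triple bond as drawn. No bond breaks: the nitrogen-sulfur bond, the carbon-bromine bond and the tert-butyl group all remain in place.

What is new in `CC(C)(C)[c:4]1[cH:9][s:7][n:5][c:2]1-c1ccc(Br)cc1` is a five-membered ring of C2, N5, S7, C9 and C4, drawn with no formal charges. In it C2 bears the para-bromophenyl group, C4 the tert-butyl group and C9 its hydrogen.

Electronic energies in the gas phase, barriers from the separated molecules; both levels on geometries from B3LYP-D3(BJ)/def2-SVP. At B3LYP-D3(BJ)/def2-SVP this step's barrier is 12.3 kcal/mol, at B3LYP-D3(BJ)/def2-TZVP 14.5 kcal/mol: a move by +2.2 kcal/mol. In its class, 298 steps computed alike, the same change comes to +2.4 kcal/mol in the median and to between +1.8 kcal/mol and +3.4 kcal/mol in eight of ten: this step lies inside that span. What to allow for on a next step of this class computed alike: 1.0 kcal/mol around the barrier at B3LYP-D3(BJ)/def2-SVP with the class's median added, as in eight of ten or more of these steps. For this step too the sum came within the allowance: 14.7 kcal/mol, 0.2 kcal/mol from its barrier at B3LYP-D3(BJ)/def2-TZVP.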